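All four paths start from the same pair of molecules: the diene `CC(C)(C)[C:8]1=[CH:7]C[CH:6]=[CH:4]1` and the aldehyde `FC[CH:9]=[O:5]`. The diene is a ring of five atoms with a tert-butyl group on C8. In it C8 is double-bonded to C7, C6 is double-bonded to C4, C8 is joined to C4, and a methylene carbon links C7 and C6. The aldehyde brings C9, double-bonded to O5, with a fluoromethyl group on C9.

On every path, C7 and C6, the two ends of the diene, each take one new bond, one to C9 and one to O5. The reacting atoms form a ring of six atoms at the transition state. In every product C8-C4 rises to a double bond. C7-C8 drops to a single bond, C4-C6 drops to a single bond, and C9-O5 drops to a single bond.

The fork lies in which end of the diene goes to which atom of the aldehyde. Drawn out, the exo meta path is `CC(C)(C)[C:8]1=[CH:7]C[CH:6]=[CH:4]1.FC[CH:9]=[O:5]>>CC(C)(C)[C:8]1=[CH:4][C@@H:6]2C[C@H:7]1[C@@H:9](CF)[O:5]2`. On the two meta paths C7-C9 forms and C6-O5 forms, and the products are `CC(C)(C)[C:8]1=[CH:4][C@@H:6]2C[C@H:7]1[C@@H:9](CF)[O:5]2` for exo meta and `CC(C)(C)[C:8]1=[CH:4][C@@H:6]2C[C@H:7]1[C@H:9](CF)[O:5]2` for endo meta. On the two para paths C6-C9 forms and C7-O5 forms, and the products are `CC(C)(C)C1=C[C@@H]2C[C@H]1O[C@H]2CF` for exo para and `CC(C)(C)C1=C[C@@H]2C[C@H]1O[C@@H]2CF` for endo para. Within each pair the bonds are the same, and the paths go by the names exo and endo.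

Three questions are open. How far has each new bond come at its transition state? Does the choice between meta and para, or between exo and endo, show up in the barrier? And what sets the four transition states apart?

Progress along a bond needs a measure: by bond order is meant the Wiberg bond order in the IAO basis, by charge the IAO charge, at B3LYP-D3(BJ)/def2-SVP. For the meta pair, C7-C9 has covered 57% of the way to its product bond order at the transition state of the exo meta path, and C6-O5 has covered 32% of the way to its product bond order. Its endo member forms the same two bonds: C7-C9 has covered 53% of the way to its product bond order at the transition state of the endo meta path, and C6-O5 has covered 34% of the way to its product bond order. The para pair forms the other two bonds. There, C6-C9 has covered 55% of the way to its product bond order at the transition state of the exo para path, and C7-O5 has covered 33% of the way to its product bond order. Its endo member completes the set: C6-C9 has covered 54% of the way to its product bond order at the transition state of the endo para path, and C7-O5 has covered 34% of the way to its product bond order.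

Now, how high is each barrier? Here the level is ωB97M-V/def2-TZVP//B3LYP-D3(BJ)/def2-SVP in the gas phase, energies are told in electronic energy and a barrier is measured from the separated molecules, save where something else is named. The four paths come out as follows in the calculation: in rising order of the barrier in electronic energy above the separated molecules at ωB97M-V/def2-TZVP//B3LYP-D3(BJ)/def2-SVP in the gas phase: the endo para path, 16.2 kcal/mol, and the exo meta path, 16.3 kcal/mol, and the endo meta path, 16.6 kcal/mol, about the same; the exo para path, 17.7 kcal/mol.

Which two paths need a closer look? Set side by side, the barrier in electronic energy above the separated molecules at ωB97M-V/def2-TZVP//B3LYP-D3(BJ)/def2-SVP in the gas phase of the endo para path and that of the exo meta path lie 0.1 kcal/mol apart, which counts as about the same. On that pair, the endo para path and the exo meta path lie too close to name a winner. The endo meta path comes in beside them: the barrier in electronic energy above the separated molecules at ωB97M-V/def2-TZVP//B3LYP-D3(BJ)/def2-SVP in the gas phase of the endo para path and that of the endo meta path lie 0.4 kcal/mol apart, which counts as about the same. The exo para path comes in as well: the barrier in electronic energy above the separated molecules at ωB97M-V/def2-TZVP//B3LYP-D3(BJ)/def2-SVP in the gas phase of the endo para path lies 1.5 kcal/mol below that of the exo para path. Across the series the calculation shows a range of 1.5 kcal/mol between the lowest and the highest value of the barrier in electronic energy above the separated molecules at ωB97M-V/def2-TZVP//B3LYP-D3(BJ)/def2-SVP in the gas phase in the series.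

Which of the two new bonds has come further on each path? On the meta side, C7-C9 is further along than C6-O5 at the transition state of the exo meta path, and C7-C9 is further along than C6-O5 at the transition state of the endo meta path. On the para side, at the transition state of the exo para path, C6-C9 is further along than C7-O5, and at the transition state of the endo para path, C6-C9 is further along than C7-O5. Where along the path do these saddle points stand? In the calculation, the transition state is central in all four paths.

How is charge spread over the two ends of the diene? The optimised structures carry a charge of -0.15 e on C7 at the transition state of the exo meta path and a charge of 0.00 e on C6. The endo partner carries a charge of -0.15 e on C7 at the transition state of the endo meta path and a charge of 0.01 e on C6. In the para pair the same two atoms carry a charge of -0.14 e on C6 at the transition state of the exo para path and a charge of -0.01 e on C7, and then a charge of -0.13 e on C6 at the transition state of the endo para path and a charge of -0.01 e on C7.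

Now the reaction energies. In rising order of the reaction energy in electronic energy between the separate, relaxed molecules of the two sides at ωB97M-V/def2-TZVP//B3LYP-D3(BJ)/def2-SVP in the gas phase: the endo para path, -16.5 kcal/mol, and the exo meta path, -16.4 kcal/mol, and the exo para path, -16.1 kcal/mol, and the endo meta path, -15.9 kcal/mol, about the same.

How far do the barriers hang on the level of theory? The calculation comes to a barrier of 11.7 kcal/mol in electronic energy above the separated molecules at B3LYP-D3(BJ)/def2-SVP in the gas phase on the exo meta path. Beside it stands a barrier of 11.4 kcal/mol in electronic energy above the separated molecules at B3LYP-D3(BJ)/def2-SVP in the gas phase on the endo para path. Next comes a barrier of 12.8 kcal/mol in electronic energy above the separated molecules at B3LYP-D3(BJ)/def2-SVP in the gas phase on the exo para path. The set closes with a barrier of 11.0 kcal/mol in electronic energy above the separated molecules at B3LYP-D3(BJ)/def2-SVP in the gas phase on the endo meta path.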